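`C/[CH:1]=[CH:5]/[CH2:8][O:3]/[CH:9]=[CH:7]/C1CC1`

What happens to the barrier of this rearrangement when the cyclopropyl group on C7 gives way to a 3-fluorophenyl group?

Let us take the drawings before any energy. The cyclopropyl member runs `C/[CH:1]=[CH:5]/[CH2:8][O:3]/[CH:9]=[CH:7]/C1CC1>>C[C@H:1]([CH:5]=[CH2:8])[C@@H:7](C1CC1)[CH:9]=[O:3]`, and the 3-fluorophenyl member runs `C/[CH:1]=[CH:5]/[CH2:8][O:3]/[CH:9]=[CH:7]/c1cccc(F)c1>>C[C@@H:1]([CH:5]=[CH2:8])[C@H:7](c1cccc(F)c1)[CH:9]=[O:3]`. In each reactant, O3 is bonded to C8 and to C9. A double bond joins C9 to C7, and a second double bond joins C5 to C1. C8 is a methylene carbon between O3 and C5, and C1 carries a methyl group. The two reactants differ only in the group on C7: a ring of three carbons in one, a fluorinated benzene ring in the other. Now follow the bonds. C7-C1 forms and O3-C8 breaks. C9-O3 rises to a double bond and C8-C5 rises to a double bond, while C7-C9 drops to a single bond and C5-C1 drops to a single bond. The group that varies therefore sits directly on an atom that gains a bond. At the transition state the reacting atoms form a ring of six atoms, with a boat shape in both members.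

What might such a change do? The forecaster reasoned that O3, C9 and C7 would take on partial negative charge at the transition state. It reasoned that a group on C7 should help if it could stabilize that charge. The forecaster thought that an aryl ring would spread the charge through its pi system, and that the fluorine would strengthen this effect. A cyclopropyl group was thought to do little for negative charge. The forecaster concluded that the 3-fluorophenyl member would have the lower barrier. It guessed a size for that gap as well.

Unless the sentence names something else, read every energy as electronic energy at ωB97M-V/def2-TZVP on geometries from B3LYP-D3(BJ)/def2-SVP in the gas phase and every barrier as measured from the reactant at its lowest located minimum. As to the order of the two members, the blind forecast that the 3-fluorophenyl member would have the lower barrier holds: the barrier in electronic energy above the reactant at its lowest located minimum at ωB97M-V/def2-TZVP//B3LYP-D3(BJ)/def2-SVP in the gas phase for the cyclopropyl member, 35.6 kcal/mol, is higher than that for the 3-fluorophenyl member, 34.0 kcal/mol. In the calculation, the barrier in electronic energy above the reactant at its lowest located minimum at ωB97M-V/def2-TZVP//B3LYP-D3(BJ)/def2-SVP in the gas phase of the 3-fluorophenyl member lies 1.6 kcal/mol below that of the cyclopropyl member. For the size of the gap, the blind forecast of 2.0 kcal/mol for the gap by which the 3-fluorophenyl member would lie below the other, both barriers taken in electronic energy above the reactant at its lowest located minimum at ωB97M-V/def2-TZVP//B3LYP-D3(BJ)/def2-SVP in the gas phase, came out 0.4 kcal/mol too large, which counts as a hit.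

Now look inside each transition state, beginning with the bond that C7 itself makes, C7-C1, and then turning to O3-C8. The bond orders are of Wiberg's kind, in the IAO basis and the charges are IAO charges, at B3LYP-D3(BJ)/def2-SVP. The transition state is central in both members. At the transition state of the cyclopropyl member, O3-C8 is further along than C7-C1, and at the transition state of the 3-fluorophenyl member, C7-C1 is less advanced than O3-C8. The two members are about the same in the C7-C1 distance, the O3-C8 distance, the charge on O3, the charge on C8 and the charge on C1, all at the transition state.

Then take the atom that carries the changed group. C7 has a charge of -0.18 e on C7 at the transition state of the cyclopropyl member, and the other member shows a charge of -0.20 e on C7 at the transition state of the 3-fluorophenyl member.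

The step ends at `C=C[C@@H](C)[C@H](C=O)C1CC1` for the cyclopropyl member and at `C=C[C@H](C)[C@@H](C=O)c1cccc(F)c1` for the 3-fluorophenyl member. The reaction energy in electronic energy between the reactant and the product, each at its lowest located minimum at ωB97M-V/def2-TZVP//B3LYP-D3(BJ)/def2-SVP in the gas phase for the 3-fluorophenyl member, -13.4 kcal/mol, is higher than that for the cyclopropyl member, -15.7 kcal/mol.

For a second look at the two barriers, the barrier in electronic energy above the reactant at its lowest located minimum at B3LYP-D3(BJ)/def2-SVP in the gas phase for the 3-fluorophenyl member, 27.0 kcal/mol, is lower than that for the cyclopropyl member, 28.6 kcal/mol.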